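Which number is the barrier of this step, and from where is it counted?

Begin with the drawing, `[N-:2]=[N+:5]=[O:7].c1cc([C:3]#[CH:1])ccn1>>c1cc(-[c:3]2[o:7][n:5][n:2][cH:1]2)ccn1`. On the alkyne, C3 carries the pyridine ring and C1 carries a hydrogen. In the other partner, N5 is the central atom, bonded to N2 and O7. Reading across to the product, O7 is bonded to C3 and N2 is bonded to C1, so two new bonds form, O7-C3 and N2-C1. The product has a five-membered ring attached to the pyridine ring.

The step drawn here, read from left to right, is a 1,3-dipolar cycloaddition of nitrous oxide to an alkyne.

Before any number, here is what a forecaster reasoned from these structures alone. The forecaster judged nitrous oxide a very poor partner for this step. It expected bending the linear molecule to be costly. The forecaster thought the pyridyl group would polarise the triple bond and would give the barrier a small reduction. For the reaction energy, the forecaster expected two strong new bonds and the new ring to pay for the lost alkyne pi bond. It also expected a weak nitrogen-oxygen single bond in the product to temper that gain. It concluded that the reaction would run moderately downhill.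

A barrier needs a convention before it means anything. Barriers are counted from the separated molecules; unless something else is named they are given in electronic energy, in the gas phase, at ωB97M-V/def2-TZVP//B3LYP-D3(BJ)/def2-SVP. On that footing the calculation arrives at a barrier in electronic energy above the separated molecules at ωB97M-V/def2-TZVP//B3LYP-D3(BJ)/def2-SVP in the gas phase that comes to 29.1 kcal/mol. The blind forecast of 28.0 kcal/mol for the barrier in electronic energy above the separated molecules at ωB97M-V/def2-TZVP//B3LYP-D3(BJ)/def2-SVP in the gas phase came out 1.1 kcal/mol too low, which counts as a hit.

Now, about the starting point. The minimum at the reactant end of the path is the complex of the two partners, and it offers a second zero. Counting from there, the same saddle point stands at a barrier in electronic energy above the complex of the two partners at ωB97M-V/def2-TZVP//B3LYP-D3(BJ)/def2-SVP in the gas phase that comes to 31.5 kcal/mol. The two zeros can also be compared at the level of the geometries. Counted from the complex of the two partners the barrier in electronic energy at B3LYP-D3(BJ)/def2-SVP in the gas phase is 3.8 kcal/mol higher than counted from the separated molecules. Keep basis-set superposition in mind: with a double-zeta basis, partners that sit close use each other's basis functions, so the complex and the saddle point both come out a few kcal/mol too low relative to the separated molecules.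

Next, hold the structures fixed and change the method. With the saddle point and the minima on both sides kept as optimised at B3LYP-D3(BJ)/def2-SVP, the barrier in electronic energy above the separated molecules in the gas phase comes to 23.5 kcal/mol at B3LYP-D3(BJ)/def2-SVP, 25.6 kcal/mol at B3LYP/6-31G(d), 23.9 kcal/mol at PBE0-D3(BJ)/def2-SVP, 26.3 kcal/mol at PBE0-D3(BJ)/def2-TZVP and 29.1 kcal/mol at ωB97M-V/def2-TZVP. Take these one move at a time. For the smaller basis without the dispersion term, going from B3LYP-D3(BJ)/def2-SVP to B3LYP/6-31G(d)//B3LYP-D3(BJ)/def2-SVP, in electronic energy in the gas phase, raises the barrier, counted from the separated molecules, by 2.1 kcal/mol. Changing the functional alone, going from B3LYP-D3(BJ)/def2-SVP to PBE0-D3(BJ)/def2-SVP//B3LYP-D3(BJ)/def2-SVP, in electronic energy in the gas phase, moves the barrier, counted from the separated molecules, by 0.4 kcal/mol, which counts as about the same. Changing the basis as well, going from B3LYP-D3(BJ)/def2-SVP to PBE0-D3(BJ)/def2-TZVP//B3LYP-D3(BJ)/def2-SVP, in electronic energy in the gas phase, raises the barrier, counted from the separated molecules, by 2.8 kcal/mol.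

One more set of shifts comes last. For the first solvent, going from the gas phase to a conductor-like polarizable continuum model of acetonitrile at B3LYP-D3(BJ)/def2-SVP, in electronic energy, raises the barrier, counted from the separated molecules, by 1.7 kcal/mol. With its second model, going from the gas phase to the SMD (solvation model based on density) continuum model of acetonitrile at B3LYP-D3(BJ)/def2-SVP, in electronic energy, moves the barrier, counted from the separated molecules, by 0.5 kcal/mol, which counts as about the same. For the other solvent, going from the gas phase to a conductor-like polarizable continuum model of toluene at B3LYP-D3(BJ)/def2-SVP, in electronic energy, moves the barrier, counted from the separated molecules, by 1.0 kcal/mol, which counts as about the same. With its second model, going from the gas phase to the SMD (solvation model based on density) continuum model of toluene at B3LYP-D3(BJ)/def2-SVP, in electronic energy, moves the barrier, counted from the separated molecules, by 0.1 kcal/mol, which counts as about the same.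

That leaves the place where the step leads. The path shows a reaction energy of -41.3 kcal/mol in electronic energy between the minima at the two ends of the path at B3LYP-D3(BJ)/def2-SVP in the gas phase. The path also shows a reaction energy of -43.3 kcal/mol in electronic energy between the minima at the two ends of the path at ωB97M-V/def2-TZVP//B3LYP-D3(BJ)/def2-SVP in the gas phase. The separate molecules show a reaction energy of -45.6 kcal/mol in electronic energy between the separate, relaxed molecules of the two sides at ωB97M-V/def2-TZVP//B3LYP-D3(BJ)/def2-SVP in the gas phase. The blind forecast of -35.0 kcal/mol for the reaction energy in electronic energy between the separate, relaxed molecules of the two sides at ωB97M-V/def2-TZVP//B3LYP-D3(BJ)/def2-SVP in the gas phase came out 10.6 kcal/mol too high.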